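Reading the partners first. In `[CH2:2]=[CH:8][C:4](=[CH2:9])CC` the ethyl group sits on C4, C9 is a methylene end next to it, C8 carries one hydrogen and C2 is the other methylene end. In `[CH2:3]=[C:7](C)[N+](=O)[O-]` C7 carries the nitro group and a methyl group, and C3 is a bare methylene end.

The step as drawn: `CC[C:4]([CH:8]=[CH2:2])=[CH2:9].C[C:7]([N+](=O)[O-])=[CH2:3]>>CC[C:4]1=[CH:8][CH2:2][CH2:3][C@@:7](C)([N+](=O)[O-])[CH2:9]1`

The step drawn here, read from left to right, is a Diels-Alder reaction.

C2-C3 forms and C9-C7 forms, so a new ring closes. C8-C4 rises to a double bond, while C2-C8, C4-C9 and C3-C7 each drop to a single bond. At the transition state the reacting atoms form a ring of six atoms, in the exo arrangement.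

The forecaster reasoned that the nitro group on C7 would make this alkene a good partner for the diene. It thought that C2 would be the more nucleophilic end and would prefer to attack C7, but this was mistaken: the nitro group makes C3 the electrophilic end of the alkene, and the more nucleophilic end of the diene is probably C9. It reasoned that this supposed preference would stay unsatisfied in the drawn step. The forecaster argued that C9-C7 would build a fully substituted centre at C7. It judged that the barrier would sit somewhat above that of the simplest case of this class.

One convention first: what follows is electronic energy at ωB97M-V/def2-TZVP on geometries from B3LYP-D3(BJ)/def2-SVP in the gas phase, with each barrier counted from the separated molecules, wherever nothing else is named.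

The step has a barrier of 17.6 kcal/mol above the separated molecules, in electronic energy at ωB97M-V/def2-TZVP//B3LYP-D3(BJ)/def2-SVP in the gas phase.

The blind forecast of 22.0 kcal/mol for the barrier in electronic energy above the separated molecules at ωB97M-V/def2-TZVP//B3LYP-D3(BJ)/def2-SVP in the gas phase was 4.4 kcal/mol too high.

That is the bare electronic figure for this saddle point, and other kinds of energy come next. Zero-point energy is the vibrational energy that a molecule keeps even in its lowest vibrational state. With that term included, the step has a barrier of 19.2 kcal/mol above the separated molecules, in electronic energy with zero-point energy at ωB97M-V/def2-TZVP//B3LYP-D3(BJ)/def2-SVP in the gas phase. Enthalpy gives a barrier of 18.5 kcal/mol above the separated molecules, in enthalpy at ωB97M-V/def2-TZVP//B3LYP-D3(BJ)/def2-SVP in the gas phase. The free energy then comes in with a barrier of 32.1 kcal/mol above the separated molecules, in free energy (harmonic, 1 atm) at ωB97M-V/def2-TZVP//B3LYP-D3(BJ)/def2-SVP in the gas phase. Changing the treatment of the low modes gives a barrier of 32.8 kcal/mol above the separated molecules, in free energy (low modes after Grimme, 1 atm) at ωB97M-V/def2-TZVP//B3LYP-D3(BJ)/def2-SVP in the gas phase. The other standard state then gives a barrier of 30.9 kcal/mol above the separated molecules, in free energy (low modes after Grimme, 1 M) at ωB97M-V/def2-TZVP//B3LYP-D3(BJ)/def2-SVP in the gas phase. Its harmonic counterpart is a barrier of 30.2 kcal/mol above the separated molecules, in free energy (harmonic, 1 M) at ωB97M-V/def2-TZVP//B3LYP-D3(BJ)/def2-SVP in the gas phase.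

The method is the other axis: on the geometries optimised at B3LYP-D3(BJ)/def2-SVP, the saddle point's and those of the minima on both sides, the barrier in electronic energy above the separated molecules in the gas phase comes to 10.1 kcal/mol at B3LYP-D3(BJ)/def2-SVP, 18.8 kcal/mol at B3LYP/6-31G(d), 16.6 kcal/mol at M06-2X/def2-TZVP, 16.0 kcal/mol at ωB97X-D/6-311+G(d,p) and 17.6 kcal/mol at ωB97M-V/def2-TZVP. Taking them one at a time, from B3LYP-D3(BJ)/def2-SVP to B3LYP/6-31G(d)//B3LYP-D3(BJ)/def2-SVP the barrier, counted from the separated molecules, rises by 8.7 kcal/mol; both barriers are in electronic energy in the gas phase. Next, from B3LYP-D3(BJ)/def2-SVP to M06-2X/def2-TZVP//B3LYP-D3(BJ)/def2-SVP the barrier, counted from the separated molecules, rises by 6.5 kcal/mol; both barriers are in electronic energy in the gas phase. Likewise, from B3LYP-D3(BJ)/def2-SVP to ωB97X-D/6-311+G(d,p)//B3LYP-D3(BJ)/def2-SVP the barrier, counted from the separated molecules, rises by 5.9 kcal/mol; both barriers are in electronic energy in the gas phase.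

Where does the step lead? The forecaster expected the reaction energy to be strongly negative because two pi bonds would be traded for two new single bonds. It thought that the fully substituted centre and the lost conjugation between nitro group and alkene would temper that a little.

The path ends with a -43.1 kcal/mol reaction energy between the minima at the two ends of the path, in electronic energy at ωB97M-V/def2-TZVP//B3LYP-D3(BJ)/def2-SVP in the gas phase. The same path has a -40.7 kcal/mol reaction energy between the minima at the two ends of the path, in electronic energy at B3LYP-D3(BJ)/def2-SVP in the gas phase. The step also carries a -50.9 kcal/mol reaction energy between the separate, relaxed molecules of the two sides, in electronic energy at ωB97M-V/def2-TZVP//B3LYP-D3(BJ)/def2-SVP in the gas phase.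

The blind forecast of -36.0 kcal/mol for the reaction energy in electronic energy between the separate, relaxed molecules of the two sides at ωB97M-V/def2-TZVP//B3LYP-D3(BJ)/def2-SVP in the gas phase was 14.9 kcal/mol too high.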